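In `CC(C)[C:3]1=[CH:2][CH:1]=[C:9](C)[CH2:10][S:8](=O)(=O)[CH2:6]1>>CC(C)[C:3](/[CH:2]=[CH:1]\[C:9](C)=[CH2:10])=[CH2:6].O=[S:8]=O`, the bonds to break are C6-S8 and C10-S8, both at the sulfur atom S8. As drawn, from left to right, this step is a cheletropic loss of sulfur dioxide from a 2,7-dihydrothiepine 1,1-dioxide to a hexa-1,3,5-triene whose middle double bond is cis along the chain. The reactant is a neutral ring of seven atoms in which S8 carries two doubly bonded oxygen atoms and is flanked by the two methylene carbons C6 and C10. C6 is joined to C3, which bears the isopropyl group, and C10 is joined to C9, which bears the methyl group. Between C3 and C9 stand C2 and C1, each bearing one hydrogen, and the ring's two double bonds are C3-C2 and C1-C9. Once both carbon-sulfur bonds are lost, S8 departs with its two oxygen atoms as sulfur dioxide, and the ring is open. C3-C2 and C1-C9 each drop to a single bond, while C2-C1 rises to a double bond. C6-C3 and C9-C10 are the two new terminal double bonds of the open chain, where C6 and C10 each bear two hydrogens and no sulfur. On geometries from B3LYP-D3(BJ)/def2-SVP throughout: electronic energies in the gas phase, with barriers from the reactant at its lowest located minimum. This step's barrier is 22.5 kcal/mol at B3LYP-D3(BJ)/def2-SVP and 38.4 kcal/mol at ωB97M-V/def2-TZVP: it moves by +15.9 kcal/mol. That move has a median of +16.9 kcal/mol in its class (109 steps computed alike) and runs from +16.1 kcal/mol to +17.3 kcal/mol in eight of ten: this step lies under the lower end of that span. For a next step of this class computed alike: add the class's median to the barrier at B3LYP-D3(BJ)/def2-SVP and allow for 0.8 kcal/mol: in eight of ten or more of these steps the sum lay that near the barrier at ωB97M-V/def2-TZVP. This step's own two misses: 15.9 kcal/mol with nothing added, 1.0 kcal/mol with the median added (39.4 kcal/mol against 38.4 kcal/mol); the second is outside the allowance. This step belongs to the 109 steps counted.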